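Look at what sits on the reacting atoms in `COc1ccc([CH:1]=[N+:4]=[N-:3])cc1.C/[CH:8]=[CH:9]\C=O>>COc1ccc([C@H:1]2[N:4]=[N:3][C@@H:9](C=O)[C@H:8]2C)cc1`: C1 carries a hydrogen and an aryl ring with a para-methoxy group, C8 carries a methyl group, and C9 carries an aldehyde group. As drawn, from left to right, this step is a 1,3-dipolar cycloaddition of a diazo compound to an alkene. Which bonds must change, then? C1-C8 forms, N3-C9 forms, C1-N4 drops to a single bond and C8-C9 drops to a single bond. The product is a five-membered ring holding a nitrogen-nitrogen double bond.

What might you say before any calculation? The forecaster reasoned that the para-methoxy group would raise the filled orbital of the diazo compound and that the aldehyde group would lower the acceptor orbital of the alkene. The forecaster expected the methyl group on C8 to push the diazo compound away a little. The forecaster assumed that the s-cis aldehyde group would stay in conjugation with the partly formed bonds. The forecaster concluded that the electronics should favour the step. The forecaster reasoned that two pi bonds would be traded for two new sigma bonds as a ring closes. It reasoned that the lost conjugation of the aldehyde and of the diazo group would count against that gain. The forecaster expected a net release of energy.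

So how high is the barrier? One convention first: unless something else is named, an energy here is an electronic energy at ωB97M-V/def2-TZVP on geometries from B3LYP-D3(BJ)/def2-SVP in the gas phase and a barrier is counted from the separated molecules. The calculation gives a 9.2 kcal/mol barrier in electronic energy above the separated molecules at ωB97M-V/def2-TZVP//B3LYP-D3(BJ)/def2-SVP in the gas phase. The blind forecast of 13.0 kcal/mol for the barrier in electronic energy above the separated molecules at ωB97M-V/def2-TZVP//B3LYP-D3(BJ)/def2-SVP in the gas phase was 3.8 kcal/mol too high.

Now step away from the bare electronic energy. With zero-point energy you reach an 11.0 kcal/mol barrier in electronic energy with zero-point energy above the separated molecules at ωB97M-V/def2-TZVP//B3LYP-D3(BJ)/def2-SVP in the gas phase. Enthalpy brings a 10.2 kcal/mol barrier in enthalpy above the separated molecules at ωB97M-V/def2-TZVP//B3LYP-D3(BJ)/def2-SVP in the gas phase. Free energy comes next, with a 24.6 kcal/mol barrier in free energy (harmonic, 1 atm) above the separated molecules at ωB97M-V/def2-TZVP//B3LYP-D3(BJ)/def2-SVP in the gas phase. Change the standard state and you have a 22.7 kcal/mol barrier in free energy (harmonic, 1 M) above the separated molecules at ωB97M-V/def2-TZVP//B3LYP-D3(BJ)/def2-SVP in the gas phase.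

What are low modes after Grimme? That treatment places each vibration's entropy between that of a harmonic oscillator and that of a free rotor, the softer the vibration the closer to the rotor, while the other vibrational terms stay harmonic. It gives a 25.3 kcal/mol barrier in free energy (low modes after Grimme, 1 atm) above the separated molecules at ωB97M-V/def2-TZVP//B3LYP-D3(BJ)/def2-SVP in the gas phase. At the other standard state you find a 23.4 kcal/mol barrier in free energy (low modes after Grimme, 1 M) above the separated molecules at ωB97M-V/def2-TZVP//B3LYP-D3(BJ)/def2-SVP in the gas phase.

And the level of theory? Level after level on the same structures (the saddle point and the minima on both sides, from B3LYP-D3(BJ)/def2-SVP), the barrier in electronic energy above the separated molecules in the gas phase reads 5.6 kcal/mol at B3LYP-D3(BJ)/def2-SVP, 8.1 kcal/mol at B3LYP-D3(BJ)/def2-TZVP, 5.0 kcal/mol at PBE0-D3(BJ)/def2-SVP, 8.7 kcal/mol at ωB97X-D/def2-SVP and 9.2 kcal/mol at ωB97M-V/def2-TZVP. Take the basis set: going from B3LYP-D3(BJ)/def2-SVP to B3LYP-D3(BJ)/def2-TZVP//B3LYP-D3(BJ)/def2-SVP, in electronic energy in the gas phase, raises the barrier, counted from the separated molecules, by 2.5 kcal/mol. Take a change of functional: going from B3LYP-D3(BJ)/def2-SVP to ωB97X-D/def2-SVP//B3LYP-D3(BJ)/def2-SVP, in electronic energy in the gas phase, raises the barrier, counted from the separated molecules, by 3.1 kcal/mol. The third comparison runs like this: going from B3LYP-D3(BJ)/def2-SVP to PBE0-D3(BJ)/def2-SVP//B3LYP-D3(BJ)/def2-SVP, in electronic energy in the gas phase, moves the barrier, counted from the separated molecules, by 0.6 kcal/mol: the two values count as about the same.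

Where does the step lead? The path shows a -25.2 kcal/mol reaction energy in electronic energy between the minima at the two ends of the path at ωB97M-V/def2-TZVP//B3LYP-D3(BJ)/def2-SVP in the gas phase. It also shows a -15.2 kcal/mol reaction energy in electronic energy between the minima at the two ends of the path at B3LYP-D3(BJ)/def2-SVP in the gas phase. The molecules show a -33.6 kcal/mol reaction energy in electronic energy between the separate, relaxed molecules of the two sides at ωB97M-V/def2-TZVP//B3LYP-D3(BJ)/def2-SVP in the gas phase. The blind forecast of -37.0 kcal/mol for the reaction energy in electronic energy between the separate, relaxed molecules of the two sides at ωB97M-V/def2-TZVP//B3LYP-D3(BJ)/def2-SVP in the gas phase was 3.4 kcal/mol too low.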